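In `CO[c:1]1[cH:5][cH:7][cH:4]o1` a methoxy group sits on C1, the ring carbon next to the ring oxygen, while C4, on the other side of that oxygen, carries only a hydrogen. C5 and C7 lie between them and complete the diene unit of the five-membered ring. The partner `C[N:8]=[O:2]` is small: N8 carries a methyl group and is doubly bonded to O2. The product `CO[C@@:1]12[CH:5]=[CH:7][C@@H:4]([O:2][N:8]1C)O2` shows what has to happen. C1-N8 forms and C4-O2 forms, so the nitrogen ends up on the carbon with the methoxy group and the oxygen on the unsubstituted carbon. C5-C7 rises to a double bond, C1-C5 drops to a single bond, C7-C4 drops to a single bond, and N8-O2 drops to a single bond. At the transition state the reacting atoms form a ring of six atoms, in the endo arrangement. How high does this saddle point lie? And above what is it counted, and by which method? One saddle point can carry several numbers, each of them correct under its own convention. The convention comes first: what follows is electronic energy at ωB97M-V/def2-TZVP on geometries from B3LYP-D3(BJ)/def2-SVP in the gas phase wherever nothing else is named, with each barrier counted from the separated molecules. Under it the calculation finds a barrier in electronic energy above the separated molecules at ωB97M-V/def2-TZVP//B3LYP-D3(BJ)/def2-SVP in the gas phase that comes to 13.0 kcal/mol. Is there a second starting point for the count? The same saddle point also has a barrier in electronic energy above the complex of the two partners at ωB97M-V/def2-TZVP//B3LYP-D3(BJ)/def2-SVP in the gas phase that comes to 16.1 kcal/mol. How far apart do the two zeros lie at the level of the geometries themselves? There, counted from the complex of the two partners the barrier in electronic energy at B3LYP-D3(BJ)/def2-SVP in the gas phase is 6.6 kcal/mol higher than counted from the separated molecules. One caution: in a basis of this size each partner borrows the other's basis functions once the two are close, which lowers the complex and the transition state by a few kcal/mol against the separated molecules (basis-set superposition). What do other methods give when the structures are kept fixed? Side by side, on the geometries optimised at B3LYP-D3(BJ)/def2-SVP, the saddle point's and those of the minima on both sides, the barrier in electronic energy above the separated molecules in the gas phase comes to 7.1 kcal/mol at B3LYP-D3(BJ)/def2-SVP, 12.1 kcal/mol at M06-2X/6-311+G(d,p), 14.0 kcal/mol at M06-2X/def2-TZVP, 10.6 kcal/mol at ωB97X-D/def2-SVP and 13.0 kcal/mol at ωB97M-V/def2-TZVP. Expressed as a shift, set against B3LYP-D3(BJ)/def2-SVP, ωB97X-D/def2-SVP//B3LYP-D3(BJ)/def2-SVP raises the barrier, counted from the separated molecules, by 3.5 kcal/mol, both in electronic energy in the gas phase. With another functional, set against B3LYP-D3(BJ)/def2-SVP, M06-2X/6-311+G(d,p)//B3LYP-D3(BJ)/def2-SVP raises the barrier, counted from the separated molecules, by 4.9 kcal/mol, both in electronic energy in the gas phase, and with its other basis, set against B3LYP-D3(BJ)/def2-SVP, M06-2X/def2-TZVP//B3LYP-D3(BJ)/def2-SVP raises the barrier, counted from the separated molecules, by 6.9 kcal/mol, both in electronic energy in the gas phase. What does a surrounding medium do to the barrier? For one model of the polar solvent, going from the gas phase to a conductor-like polarizable continuum model of acetonitrile at B3LYP-D3(BJ)/def2-SVP, in electronic energy, raises the barrier, counted from the separated molecules, by 1.1 kcal/mol. For the second model, going from the gas phase to the SMD (solvation model based on density) continuum model of acetonitrile at B3LYP-D3(BJ)/def2-SVP, in electronic energy, moves the barrier, counted from the separated molecules, by 0.6 kcal/mol, which counts as about the same. Turning to the other solvent, going from the gas phase to a conductor-like polarizable continuum model of toluene at B3LYP-D3(BJ)/def2-SVP, in electronic energy, moves the barrier, counted from the separated molecules, by 0.6 kcal/mol, which counts as about the same, and going from the gas phase to the SMD (solvation model based on density) continuum model of toluene at B3LYP-D3(BJ)/def2-SVP, in electronic energy, moves the barrier, counted from the separated molecules, by 0.1 kcal/mol, which counts as about the same.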